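The three-membered ring of `C[CH:3]1N[C:1]1(C)[OH:9]` is built from C1, C3 and a nitrogen atom bearing one hydrogen. C1 carries a methyl group and the hydroxyl group O9-H9, and it is bonded in the ring to C3, which carries a methyl group and one hydrogen. The partner `N[CH:2]=[O:5]` has an amino group on C2, and C2 is double-bonded to O5. The reaction as drawn is `N[CH:2]=[O:5].C[CH:3]1N[C:1]1(C)[OH:9]>>C[CH:3](N[C:1](C)=[O:9])[CH:2](N)[OH:5]`.

Reading across the arrow, two bonds form, C2-C3 and O5-H9, and two break, C3-C1 and O9-H9. C1-O9 rises to a double bond, and C2-O5 drops to a single bond. The nitrogen stays bonded to both C1 and C3, so the three-membered ring opens to a chain, and C1 ends up bearing the methyl group, the nitrogen and O9. At the transition state the reacting atoms H9, O9, C1, C3, C2 and O5 form a ring of six atoms. Progress along the path will be followed through these bonds, and by bond order is meant the Wiberg bond order in the IAO basis.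

From these structures one would expect O9 to push electrons into C3-C1 on its way to a carbonyl oxygen. The forecaster pictured C3 released with carbanion-like character and adding to C2. O5 would then pick up H9 only after gaining negative charge from the developing bond to C3. The forecaster reasoned that the barrier would come from two costs, the breaking of a carbon-carbon bond and the attack of a weakly stabilised carbon on C2. It also expected the lengthening of C3-C1 and the approach of C2 to C3 to set the early motion, with the proton transfer lagging. The forecaster reasoned that O9-H9 would begin to stretch before O5-H9 was properly established, so O9-H9 should change earlier. The carbon-carbon changes and the proton transfer were expected to run in distinct phases, and the path should therefore show two stages passing through a single transition state. The forecaster judged that the proton would still sit largely on O9 at the saddle point, while the carbon skeleton would have moved on, so the transition state should be late.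

For the path itself, the level is B3LYP-D3(BJ)/def2-SVP in the gas phase and the energies are given in electronic energy, unless something else is named; a barrier is counted from the complex of the two partners. The ring of six atoms is the place to look on the climb, with the four bonds that form and break. Where do C2, C3, O5 and H9 stand there? 24% into the stretch of the path in which the bonds change, the electronic energy at B3LYP-D3(BJ)/def2-SVP in the gas phase stands at 42.5 kcal/mol above the complex of the two partners; C2-C3 is 2.32 Å long (bond order 0.24), O5-H9 is 1.21 Å long (0.41), C3-C1 is 1.83 Å long (0.57), O9-H9 is 1.19 Å long (0.45).

The next thing to locate is the top of the energy profile. The transition state lies at 30% of the stretch of the path in which the bonds change. How high is that top? It corresponds to a barrier in electronic energy above the complex of the two partners at B3LYP-D3(BJ)/def2-SVP in the gas phase that comes to 44.3 kcal/mol. Beside it stands a barrier in electronic energy above the complex of the two partners at ωB97M-V/def2-TZVP//B3LYP-D3(BJ)/def2-SVP in the gas phase that comes to 48.6 kcal/mol. The blind forecast of 33.0 kcal/mol for the barrier in electronic energy above the complex of the two partners at B3LYP-D3(BJ)/def2-SVP in the gas phase lies 11.3 kcal/mol under the calculated value.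

Next comes the state of the bonds at that saddle point. At the transition state, C2-C3 is less advanced than O5-H9, and at the transition state, O9-H9 is further along than C2-C3. On the placing of the saddle point along the path, the blind forecast that the transition state would be late does not hold: judged by how far the bond changes have come, the transition state is central.

Do the bonds change together or one after the other? Along the path O5-H9 and C3-C1 change together. The two bonds to H9 come next. O5-H9 reaches half of its change at 26% of the stretch of the path in which the bonds change, and O9-H9 reaches half of its change at 26% of that stretch. For the carbon-carbon bonds, C3-C1 reaches half of its change at 29% of that stretch, and C2-C3 reaches half of its change at 37% of that stretch. The blind forecast that the proton transfer would lag behind the carbon-carbon changes, with the proton still largely on O9 at the saddle point, does not hold. The blind forecast that O9-H9 would change before O5-H9 along the path stays open: the calculation does not settle it.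

Beyond the saddle point, the same four bonds remain the ones to follow. What do they look like on the way down? 49% into the stretch of the path in which the bonds change, the electronic energy at B3LYP-D3(BJ)/def2-SVP in the gas phase stands at 37.4 kcal/mol above the complex of the two partners; C2-C3 is 2.10 Å long (bond order 0.62), O5-H9 is 1.00 Å long (0.71), C3-C1 is 2.07 Å long (0.17), O9-H9 is 1.55 Å long (0.15). The point at 49% of that stretch is not the path's end: its energy stands 61.8 kcal/mol above the minimum at the product end of the path. The calculation gives a reaction energy in electronic energy between the minima at the two ends of the path at B3LYP-D3(BJ)/def2-SVP in the gas phase that comes to -24.4 kcal/mol. The blind forecast that the path would run in two stages does not hold: the path runs in one stage.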